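`c1csc([C:1]#[N+:3][O-:9])c1.CC[C:8]#[CH:2]`

A thiophene ring sits on C1 and an ethyl group on C8 in `c1csc([C:1]#[N+:3][O-:9])c1.CC[C:8]#[CH:2]>>CC[c:8]1[o:9][n:3][c:1](-c2cccs2)[cH:2]1`. On the left, C1 is triply bonded to N3, and N3 carries O9; N3 bears the formal positive charge and O9 the formal negative one. In the other reactant, C8 is triply bonded to C2, and the other neighbour of C2 is a hydrogen.

The step drawn here, read from left to right, is a 1,3-dipolar cycloaddition of a nitrile oxide to an alkyne.

Which atoms become joined? Two bonds form, C1-C2 and O9-C8. The product carries a new ring of five atoms, in which C2 keeps its hydrogen and stands between C1 and C8. The ethyl group ends up next to the ring oxygen, and the thiophene ring next to the ring nitrogen.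

Where does the geometry of the path come from? The saddle point and the minima on both sides were optimised at B3LYP-D3(BJ)/def2-SVP, and each of the other levels is a single point on those geometries. At the saddle point the reacting atoms form a ring of five atoms.

How high is the barrier, and how far does the number differ from one level to another? The setting, unless another is named: electronic energy, B3LYP-D3(BJ)/def2-SVP, the gas phase, with a barrier measured from the separated molecules.

Take the differences ahead of the barriers themselves, and begin with the level that stands alone in its functional. From B3LYP-D3(BJ)/def2-SVP to M06-2X/6-31G(d)//B3LYP-D3(BJ)/def2-SVP the barrier, counted from the separated molecules, rises by 3.0 kcal/mol; both barriers are in electronic energy in the gas phase. Two further levels share one functional and differ in basis set. With the first of this pair, from B3LYP-D3(BJ)/def2-SVP to ωB97X-D/6-311+G(d,p)//B3LYP-D3(BJ)/def2-SVP the barrier, counted from the separated molecules, rises by 4.7 kcal/mol; both barriers are in electronic energy in the gas phase. With the second, from B3LYP-D3(BJ)/def2-SVP to ωB97X-D/def2-TZVP//B3LYP-D3(BJ)/def2-SVP the barrier, counted from the separated molecules, rises by 6.0 kcal/mol; both barriers are in electronic energy in the gas phase.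

What, then, does each level give for the climb to this saddle point? The optimised structure stands at a 10.2 kcal/mol barrier at B3LYP-D3(BJ)/def2-SVP in the gas phase, in electronic energy, above the separated molecules. The next single point gives a 13.2 kcal/mol barrier at M06-2X/6-31G(d)//B3LYP-D3(BJ)/def2-SVP in the gas phase, in electronic energy, above the separated molecules. A further one gives a 14.9 kcal/mol barrier at ωB97X-D/6-311+G(d,p)//B3LYP-D3(BJ)/def2-SVP in the gas phase, in electronic energy, above the separated molecules. The series of barriers closes with a 16.2 kcal/mol barrier at ωB97X-D/def2-TZVP//B3LYP-D3(BJ)/def2-SVP in the gas phase, in electronic energy, above the separated molecules.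

One question remains, and it concerns the far end of the path, where the new ring stands complete. What energy separates the two sides at each of the four levels? The optimised minima give a reaction energy of -81.9 kcal/mol at B3LYP-D3(BJ)/def2-SVP in the gas phase, in electronic energy, between the separate, relaxed molecules of the two sides. The single points then give a reaction energy of -90.1 kcal/mol at M06-2X/6-31G(d)//B3LYP-D3(BJ)/def2-SVP in the gas phase, in electronic energy, between the separate, relaxed molecules of the two sides. Next comes a reaction energy of -83.4 kcal/mol at ωB97X-D/6-311+G(d,p)//B3LYP-D3(BJ)/def2-SVP in the gas phase, in electronic energy, between the separate, relaxed molecules of the two sides. The series ends with a reaction energy of -83.2 kcal/mol at ωB97X-D/def2-TZVP//B3LYP-D3(BJ)/def2-SVP in the gas phase, in electronic energy, between the separate, relaxed molecules of the two sides.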